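You have a two-carbon chain in front of you, with a sulfoxide sulfur on one end and a para-bromophenyl ring on the other: `C[S@:2](=[O:3])[CH2:5][CH2:7]c1ccc(Br)cc1>>C[S:2][OH:3].Brc1ccc([CH:7]=[CH2:5])cc1`. The step drawn here, read from left to right, is a sulfoxide syn elimination.

What stands on the left? One molecule. Its sulfur, S2, bears a methyl group and O3, and it is bonded to C5, a methylene carbon. The neighbouring methylene carbon, C7, is the benzylic one, and H7 is one of its two hydrogens. S2 is drawn with a defined configuration, and the sulfur on the right carries no such mark.

And what stands on the right? Two molecules. One is methanesulfenic acid, `C[S:2][OH:3]`, in which O3 carries the former H7 and the sulfur-oxygen bond is drawn single. The other is a styrene, `[CH2:5]=[CH:7]c1ccc(Br)cc1`, with bromine para to its vinyl group; C7 is the vinyl carbon on the ring, and C5 is the terminal methylene end.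

Which bonds are gone? H7-C7 breaks, and C5-S2 breaks. Which bond is new? H7-O3 forms, between two atoms of the one reactant molecule. C7-C5 rises to a double bond. The chain and the sulfur part company in this step: S2 and O3 leave with H7 in one product, while C5 and C7 stay with the ring in the other.

A single level serves throughout, B3LYP-D3(BJ)/def2-SVP in the gas phase, for geometries and harmonic frequencies too; throughout this class one molecule becomes two; the two reaction energies told here are taken between the separate, relaxed molecules of the two sides, as the product side's energy less the reactant side's; 298.15 K, every species an ideal gas at 1 atm. The electronic reaction energy of this step, 10.9 kcal/mol, becomes -4.6 kcal/mol in free energy: the correction amounts to -15.5 kcal/mol. By itself the entropy term is -13.4 kcal/mol: each of the two products has translation and rotation of its own, where the one reactant had a single share; the rest of the correction, -2.1 kcal/mol, is zero-point energy and thermal enthalpy. Over 8,144 computed steps of every class in which one molecule becomes two (up to 24 non-hydrogen atoms), the corrections centre on a median of -15.1 kcal/mol, with four in five between -17.1 kcal/mol and -13.3 kcal/mol; for a step whose class is not counted, that gives: electronic reaction energy less 15.1 kcal/mol, margin 2.0 kcal/mol. The margin is too narrow for some kinds of splitting, though, which take off about 18 kcal/mol. The 93 steps counted for this class have their median correction at -15.5 kcal/mol, and four in five of the corrections lie between -17.1 kcal/mol and -14.4 kcal/mol; the step told here stands inside that range. On a further step of the class the estimate of the reaction energy in free energy is its electronic reaction energy less 15.5 kcal/mol, give or take 1.6 kcal/mol, as far as that range reaches from the median; it is the correction's spread that the margin measures: how accurate the reaction energy is at this level is another matter. This step by the coarser rule: -4.2 kcal/mol, against -4.6 kcal/mol from the calculation, a gap of 0.4 kcal/mol, inside that rule's margin of 2.0 kcal/mol. The class's rule on this step: 10.9 kcal/mol less 15.5 kcal/mol gives -4.6 kcal/mol, which is the computed value to the tenth; here the class's rule comes nearer. The def2-SVP basis is too small for the bonds of oxidised sulfur. With the geometries unchanged, a better level, ωB97M-V/def2-TZVP, gives this step an electronic reaction energy of +18.2 kcal/mol. In free energy that makes +2.7 kcal/mol, which is uphill, not downhill.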